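In the sulfide `COCC[S:1]C`, the sulfur S1 carries a methyl group and a two-carbon chain that ends in a methoxy group. In the chloride `C=CC[CH2:8][Cl:4]`, C8 is a methylene carbon that bears Cl4, and the carbon next to it carries a vinyl group. Both molecules are neutral as drawn. Written as one equation, the step is `COCC[S:1]C.C=CC[CH2:8][Cl:4]>>C=CC[CH2:8][S@@+:1](C)CCOC.[Cl-:4]`. The step drawn here, read from left to right, is a bimolecular alkylation of a sulfide by an alkyl halide to a sulfonium salt. The new bond S1-C8 forms and C8-Cl4 breaks. On the right, S1 bears three carbon groups and a positive charge, and Cl4 stands alone as a chloride anion.

From these structures alone, a forecaster could estimate both the height of the barrier and the energy of the products. The forecaster reasoned that no conjugation from the vinyl group would reach C8. It reasoned that C8 should behave like a plain primary chloride. Sulfur should attack saturated carbon readily, and the ether oxygen should only slightly weaken its donor strength. The forecaster judged chloride a poorer leaving group than bromide or iodide, and it expected that to raise the barrier. For the products, the forecaster reasoned that creating charge from neutral molecules should still cost energy in a polar continuum. It concluded that the step should end above its starting energy.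

Now the barrier. Barriers are counted from the separated molecules; the geometries were optimised in that medium too; unless something else is named they are given in electronic energy, in a conductor-like polarizable continuum model of acetonitrile, at ωB97M-V/def2-TZVP//B3LYP-D3(BJ)/ma-def2-SVP (with p functions on hydrogen). The calculation arrives at a 21.3 kcal/mol barrier in electronic energy above the separated molecules at ωB97M-V/def2-TZVP//B3LYP-D3(BJ)/ma-def2-SVP (with p functions on hydrogen) in a conductor-like polarizable continuum model of acetonitrile. The blind forecast of 26.0 kcal/mol for the barrier in electronic energy above the separated molecules at ωB97M-V/def2-TZVP//B3LYP-D3(BJ)/ma-def2-SVP (with p functions on hydrogen) in a conductor-like polarizable continuum model of acetonitrile lies 4.7 kcal/mol over the calculated value.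

One saddle point can carry several barriers, depending on the kind of energy quoted. Zero-point energy comes first, with a 21.3 kcal/mol barrier in electronic energy with zero-point energy above the separated molecules at ωB97M-V/def2-TZVP//B3LYP-D3(BJ)/ma-def2-SVP (with p functions on hydrogen) in a conductor-like polarizable continuum model of acetonitrile. The enthalpy of activation is the enthalpy difference between the saddle point and the starting molecules, which includes thermal energy and a pressure-volume term beside the zero-point energy. The next entry is a 21.6 kcal/mol barrier in enthalpy above the separated molecules at ωB97M-V/def2-TZVP//B3LYP-D3(BJ)/ma-def2-SVP (with p functions on hydrogen) in a conductor-like polarizable continuum model of acetonitrile. Free energy then brings a 31.9 kcal/mol barrier in free energy (harmonic, 1 atm) above the separated molecules at ωB97M-V/def2-TZVP//B3LYP-D3(BJ)/ma-def2-SVP (with p functions on hydrogen) in a conductor-like polarizable continuum model of acetonitrile. A separate treatment of the low modes leads to a 33.7 kcal/mol barrier in free energy (low modes after Grimme, 1 atm) above the separated molecules at ωB97M-V/def2-TZVP//B3LYP-D3(BJ)/ma-def2-SVP (with p functions on hydrogen) in a conductor-like polarizable continuum model of acetonitrile. A change of standard state gives a 30.0 kcal/mol barrier in free energy (harmonic, 1 M) above the separated molecules at ωB97M-V/def2-TZVP//B3LYP-D3(BJ)/ma-def2-SVP (with p functions on hydrogen) in a conductor-like polarizable continuum model of acetonitrile. With both choices made, the figure is a 31.8 kcal/mol barrier in free energy (low modes after Grimme, 1 M) above the separated molecules at ωB97M-V/def2-TZVP//B3LYP-D3(BJ)/ma-def2-SVP (with p functions on hydrogen) in a conductor-like polarizable continuum model of acetonitrile.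

The same geometries can also be taken to other levels of theory. The barrier in electronic energy above the separated molecules in a conductor-like polarizable continuum model of acetonitrile, always with the saddle point and the minima on both sides as optimised at B3LYP-D3(BJ)/ma-def2-SVP (with p functions on hydrogen), comes to 12.6 kcal/mol at B3LYP-D3(BJ)/ma-def2-SVP (with p functions on hydrogen), 22.3 kcal/mol at M06-2X/def2-TZVP, 19.0 kcal/mol at PBE0-D3(BJ)/def2-TZVP and 21.3 kcal/mol at ωB97M-V/def2-TZVP.

The solvent shifts come last, and three continua are on hand. Going from the gas phase to a conductor-like polarizable continuum model of dichloromethane at B3LYP-D3(BJ)/ma-def2-SVP (with p functions on hydrogen), both on the geometries optimised in a conductor-like polarizable continuum model of acetonitrile, in electronic energy, lowers the barrier, counted from the separated molecules, by 6.3 kcal/mol. Likewise, going from the gas phase to a conductor-like polarizable continuum model of acetonitrile at B3LYP-D3(BJ)/ma-def2-SVP (with p functions on hydrogen), both on the geometries optimised in a conductor-like polarizable continuum model of acetonitrile, in electronic energy, lowers the barrier, counted from the separated molecules, by 7.2 kcal/mol. In the third case, going from the gas phase to a conductor-like polarizable continuum model of water at B3LYP-D3(BJ)/ma-def2-SVP (with p functions on hydrogen), both on the geometries optimised in a conductor-like polarizable continuum model of acetonitrile, in electronic energy, lowers the barrier, counted from the separated molecules, by 7.4 kcal/mol.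

That leaves where the step leads. The path ends with a -2.4 kcal/mol reaction energy in electronic energy between the minima at the two ends of the path at ωB97M-V/def2-TZVP//B3LYP-D3(BJ)/ma-def2-SVP (with p functions on hydrogen) in a conductor-like polarizable continuum model of acetonitrile. The level of the geometries gives a -6.6 kcal/mol reaction energy in electronic energy between the minima at the two ends of the path at B3LYP-D3(BJ)/ma-def2-SVP (with p functions on hydrogen) in a conductor-like polarizable continuum model of acetonitrile. The calculation also finds a -0.2 kcal/mol reaction energy in electronic energy between the separate, relaxed molecules of the two sides at ωB97M-V/def2-TZVP//B3LYP-D3(BJ)/ma-def2-SVP (with p functions on hydrogen) in a conductor-like polarizable continuum model of acetonitrile. The blind forecast of 6.0 kcal/mol for the reaction energy in electronic energy between the separate, relaxed molecules of the two sides at ωB97M-V/def2-TZVP//B3LYP-D3(BJ)/ma-def2-SVP (with p functions on hydrogen) in a conductor-like polarizable continuum model of acetonitrile lies 6.2 kcal/mol over the calculated value.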